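On the left of `CC[N+:4](=[CH2:9])[O-:6].C[C:2](C1OCCO1)=[CH2:3]>>CC[N:4]1[CH2:9][C@:2](C)(C2OCCO2)[CH2:3][O:6]1`, N4 carries an ethyl group and is doubly bonded to C9, a methylene end, with a formal positive charge on N4 and a formal negative charge on O6 next to it. In the partner, C2 carries a methyl group and a ring of five atoms with two oxygens, attached through the carbon between those oxygens, while C3 is a methylene end doubly bonded to C2.

As drawn, from left to right, this step is a 1,3-dipolar cycloaddition of a nitrone to an alkene.

Which bonds does the drawing demand? Two bonds form, C9-C2 and O6-C3, and the product holds a ring of five atoms: N4, C9, C2, C3 and O6. C9-N4 drops to a single bond. C2-C3 drops to a single bond.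

Where was the saddle point found? The saddle point and the minima on both sides were optimised at B3LYP-D3(BJ)/def2-SVP in the gas phase, and every other level named here is a single point on those structures. At the saddle point the reacting atoms form a ring of five atoms, and its shape is endo, with methyl as the reference group.

What does each change of level do to the barrier, what barrier stands at each level, and what reaction energy? Energies are given in electronic energy at B3LYP-D3(BJ)/def2-SVP in the gas phase and a barrier is counted from the separated molecules, unless something else is named.

The levels are taken one functional at a time, and within a functional one basis set at a time. With the basis set kept, going from B3LYP-D3(BJ)/def2-SVP to B3LYP/def2-SVP//B3LYP-D3(BJ)/def2-SVP, in electronic energy in the gas phase, raises the barrier, counted from the separated molecules, by 8.4 kcal/mol. Then a second functional enters, and going from B3LYP-D3(BJ)/def2-SVP to M06-2X/6-31G(d)//B3LYP-D3(BJ)/def2-SVP, in electronic energy in the gas phase, raises the barrier, counted from the separated molecules, by 1.6 kcal/mol. With that functional on another basis set, going from B3LYP-D3(BJ)/def2-SVP to M06-2X/def2-TZVP//B3LYP-D3(BJ)/def2-SVP, in electronic energy in the gas phase, raises the barrier, counted from the separated molecules, by 6.8 kcal/mol. A third functional comes in on the basis set of the geometry's own level, and going from B3LYP-D3(BJ)/def2-SVP to ωB97X-D/def2-SVP//B3LYP-D3(BJ)/def2-SVP, in electronic energy in the gas phase, raises the barrier, counted from the separated molecules, by 2.3 kcal/mol. On another basis set, going from B3LYP-D3(BJ)/def2-SVP to ωB97X-D/6-311+G(d,p)//B3LYP-D3(BJ)/def2-SVP, in electronic energy in the gas phase, raises the barrier, counted from the separated molecules, by 5.8 kcal/mol.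

How high is the barrier, then, level by level? The calculation opens the series with a barrier that comes to 8.5 kcal/mol in electronic energy above the separated molecules at B3LYP-D3(BJ)/def2-SVP in the gas phase. Next comes a barrier that comes to 16.9 kcal/mol in electronic energy above the separated molecules at B3LYP/def2-SVP//B3LYP-D3(BJ)/def2-SVP in the gas phase. The second functional brings a barrier that comes to 10.1 kcal/mol in electronic energy above the separated molecules at M06-2X/6-31G(d)//B3LYP-D3(BJ)/def2-SVP in the gas phase. Its second basis set brings a barrier that comes to 15.3 kcal/mol in electronic energy above the separated molecules at M06-2X/def2-TZVP//B3LYP-D3(BJ)/def2-SVP in the gas phase. The third functional brings a barrier that comes to 10.8 kcal/mol in electronic energy above the separated molecules at ωB97X-D/def2-SVP//B3LYP-D3(BJ)/def2-SVP in the gas phase. Its other basis set yields a barrier that comes to 14.3 kcal/mol in electronic energy above the separated molecules at ωB97X-D/6-311+G(d,p)//B3LYP-D3(BJ)/def2-SVP in the gas phase.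

What separates the two sides of the reaction? In the same order, the series begins with a -31.1 kcal/mol reaction energy in electronic energy between the separate, relaxed molecules of the two sides at B3LYP-D3(BJ)/def2-SVP in the gas phase. Next stands a -23.7 kcal/mol reaction energy in electronic energy between the separate, relaxed molecules of the two sides at B3LYP/def2-SVP//B3LYP-D3(BJ)/def2-SVP in the gas phase. The second functional brings a -41.0 kcal/mol reaction energy in electronic energy between the separate, relaxed molecules of the two sides at M06-2X/6-31G(d)//B3LYP-D3(BJ)/def2-SVP in the gas phase. Its second basis set brings a -33.0 kcal/mol reaction energy in electronic energy between the separate, relaxed molecules of the two sides at M06-2X/def2-TZVP//B3LYP-D3(BJ)/def2-SVP in the gas phase. The third functional brings a -38.0 kcal/mol reaction energy in electronic energy between the separate, relaxed molecules of the two sides at ωB97X-D/def2-SVP//B3LYP-D3(BJ)/def2-SVP in the gas phase. Its other basis set yields a -32.6 kcal/mol reaction energy in electronic energy between the separate, relaxed molecules of the two sides at ωB97X-D/6-311+G(d,p)//B3LYP-D3(BJ)/def2-SVP in the gas phase.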